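What the forecaster could see was a pair of drawn structures and the list of bonds that change; what it could not see was any energy, any length or any bond order. The reaction is `CC(=O)O[CH:10]=[CH2:1].C[C:3](=[O:6])[O:9][OH:5]>>CC(=O)O[C@@H:10]1[CH2:1][O:5]1.C[C:3]([OH:6])=[O:9]`. Partner A is `[CH2:1]=[CH:10]OC(C)=O`, which bears C1 and C10, and partner B is `C[C:3](=[O:6])[O:9][OH:5]`, which bears C3, O5, O6, H5 and O9. Read off the drawing, O5 ends up in a three-membered ring with the two carbons of the former double bond. C1-O5 forms, C10-O5 forms, and O5-O9 breaks. The hydrogen changes its oxygen in the same step: O5-H5 breaks and H5-O6 forms, which leaves the second product as `CC(=O)O`. The acetoxy group of partner A stands on C10, and C1 is the methylene end.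

The forecaster reasoned that the oxygen lone pair of the acetoxy group would push electron density toward C1, and it reasoned that the ester carbonyl would pull some of it back. It concluded that the net activation should fall somewhat short of that of an alkyl group. The barrier was therefore expected to lie a little under that of an unsubstituted alkene with the same peracid. On geometry, the forecaster pictured carbon-oxygen contacts that would still be long at the saddle point, with a peroxide bond that should be stretched only moderately. The hydrogen was expected to stay essentially on O5, and its contact to O6 should still be a long one. The forecaster judged that the whole arrangement would look like the separated reactants and that the saddle point would therefore be early.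

The peroxide bond is the natural place to begin with the optimised structures. The path starts with O5-O9 at 1.43 Å at the reactant end of the path, and the saddle point has O5-O9 at 1.86 Å at the transition state. The forecast of 1.85 Å for O5-O9 was 0.01 Å too short, which counts as a hit. The hydrogen comes next. The saddle point keeps O5-H5 at 1.01 Å, and the contact to the carbonyl oxygen appears as H5-O6 at 1.64 Å. On that contact, the forecast of 1.90 Å for H5-O6 was 0.26 Å too long. For the two carbon-oxygen contacts, C10-O5 at the transition state, 2.18 Å, is longer than C1-O5, 1.99 Å.

How far have the bonds come in terms of bond order? A convention is needed here: charges are IAO charges and bond orders are Wiberg bond orders in the IAO basis, at B3LYP-D3(BJ)/def2-SVP. In the peroxide unit, O5-O9 has covered 50% of the way to its product bond order at the transition state, and on the methylene side C1-O5 has covered 40% of the way to its product bond order. At the substituted carbon, C10-O5 has covered 24% of the way to its product bond order. For the hydrogen transfer, H5-O6 has covered 10% of the way to its product bond order, and O5-H5 has covered 9% of the way to its product bond order. Over the whole set, the several forming and breaking bonds have made 27% of their change in bond order on average. As to the position of the saddle point, the blind forecast that the transition state would be early holds: the saddle point is early. The sequence along the path is given for the hydrogen: along the path O5-H5 lags behind O5-O9, and along the path C1-O5 changes before H5-O6. Charge also moves between the two molecules, since partner A has given up 0.36 e of charge at the transition state.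

The remaining question is the height of the barrier. The convention for energies is this: unless something else is named, an energy here is an electronic energy at ωB97M-V/def2-TZVP on geometries from B3LYP-D3(BJ)/def2-SVP in the gas phase, and a barrier is counted from the separated molecules. Splitting the saddle point into its two distorted molecules, the electronic distortion energy of partner B at B3LYP-D3(BJ)/def2-SVP in the gas phase, 29.6 kcal/mol, is larger than that of partner A, 3.6 kcal/mol. Against this cost stands an electronic interaction energy of -21.5 kcal/mol between the two distorted partners at the transition state at B3LYP-D3(BJ)/def2-SVP in the gas phase. On the geometry level itself the result is a barrier of 11.8 kcal/mol in electronic energy above the separated molecules at B3LYP-D3(BJ)/def2-SVP in the gas phase. The single-point energies yield a barrier of 24.3 kcal/mol in electronic energy above the separated molecules at ωB97M-V/def2-TZVP//B3LYP-D3(BJ)/def2-SVP in the gas phase. The blind forecast of 17.0 kcal/mol for the barrier in electronic energy above the separated molecules at ωB97M-V/def2-TZVP//B3LYP-D3(BJ)/def2-SVP in the gas phase was 7.3 kcal/mol too low.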